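`c1(C(=O)[N:5]2[CH2:7][CH2:2][N:1](C(OCC)=O)[C@H:4]([CH3:6])[CH2:3]2)nc(Nc2n[nH]c(c2)C2CC2)c2c(n1)ccc(c2)Cl`

The part that moves is the ring C2-C7-N5-C3-C4-N1, with N1 bonded back to C2.

`c1(C(=O)[N:5]2[CH2:7][CH2:2][N:1](C(OCC)=O)[C@H:4]([CH3:6])[CH2:3]2)nc(Nc2n[nH]c(c2)C2CC2)c2c(n1)ccc(c2)Cl`

Reading the drawing: N1 carries the ethyl carbamate, and C4 beside it carries the methyl C6. N5 carries a carbonyl leading to the chloroquinazoline, and that ring system holds an amino link out to the cyclopropyl pyrazole. No bond forms or breaks: this is a piperazine ring leaving its chair. All of the aromatic part hangs outside the moving ring, attached through N5. A neural network potential named OrbMol v2 produced both energies and geometries. The ring sets out as a chair and ends as a twist-boat. The chair is the one in which C6 on C4 is equatorial. Before any numbers, here is what the forecaster made of the drawing.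

The forecaster started from the acyl groups on N1 and N5, which left each nitrogen nearly flat and conjugated with its carbonyl. Those flat corners were mistakenly taken to stiffen the chair, though flat ring atoms usually make it more flexible, and the way to the barrier was thought to force near eclipsing along C2-C7 and C3-C4 while the amide planes resisted twisting out of conjugation. Taken alone, that reasoning pointed the forecaster to a barrier somewhat above that of a plain cyclohexane ring. The forecaster then turned to C6, which sat equatorial beside the flat carbamate nitrogen, lying almost in the carbamate plane and pressing against the carbonyl or the ethoxy oxygen. That made the starting chair strained, and a move toward the twist-boat let C6 swing out of the plane, which was counted as taking back part of the extra height. The heteroaryl amide on N5 was judged remote and likely to ride along, and the chloroquinazoline and cyclopropyl pyrazole were given no significant role in the gas phase. On that balance the forecaster committed to one figure for the barrier.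

Now the calculation.

The zero is the starting minimum, in gas-phase electronic energy, unless said otherwise. The step comes out with a barrier of 1.7 kcal/mol in electronic energy. One initial conformer lies behind the barrier. Thermal corrections give 2.5 kcal/mol as the free energy of activation at 298 K (low modes treated after Grimme). The potential approximates ωB97M-V with def2-TZVPD. The end lies at 0.4 kcal/mol in electronic energy against the start, which counts as level. The free energy of the step at 298 K comes to 0.6 kcal/mol. The total pucker of the ring goes from 0.53 Å in the chair to 0.56 Å at the transition state and to 0.68 Å in the twist-boat. The angle sum at N1 moves from about 350° through 360° in the transition state to about 360°. This is the first leg of a ring inversion; the way on to the other chair was not computed. Time to score the forecast. On the barrier in electronic energy the forecaster offered 10.5 kcal/mol, which is 8.8 kcal/mol too high.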